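My step first: `[Ni:5](<-[P:4](C(C)(C)C)(C(C)(C)C)c1ccccc1-c1ccccc1)([CH2:3][CH2:6]c1cc2c(nc(N3NC(CC3)=O)c(n2)S(C)(=O)=O)cc1Cl)[Br:1]>>[NiH:5]<-1(<-[P:4](c2c(cccc2)-c2ccccc2)(C(C)(C)C)C(C)(C)C)(<-[CH:6](c2cc3c(cc2Cl)nc(N2NC(CC2)=O)c(S(=O)(C)=O)n3)=[CH2:3]1)[Br:1]`. As drawn, Ni5-H6 forms while C6-H6 breaks; C6 joins Ni5 as part of the bound alkene. The step is the loss of a beta hydrogen from a nickel alkyl to the metal. I look at the drawing and name what I see. C3 is bonded to Ni5 and to C6, and it carries two hydrogens. C6 carries H6, a second hydrogen and a quinoxaline. The benzene ring of that quinoxaline holds C6 and a chloro group. Its pyrazine ring holds a methyl sulfone and a pyrazolidinone, joined through a ring nitrogen. In the end drawing, C3-C6 is a double bond. Br1 and P4 stay on Ni5 from start to end. The origin of both energies and geometries is the neural network potential OrbMol v2. Then I read the rest of the coordination sphere. In the starting complex Ni5 holds a biphenylyl di-tert-butylphosphine and bromide. The drawing omits it, but at the start H6 and C6 are already held by Ni5, an agostic contact. On Ni5, C3 lies opposite P4 at the start and the former H6 opposite Br1 at the end, and no rearranged form was calculated. The complex was taken as a singlet throughout.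

The forecaster saw the structures, the type of step, the method and a remark on the start, and no number. The forecaster took the start to be well along the path, with an electron-poor nickel centre whose open site was already filled, and reasoned that the cost of opening a site, often a large share of such a barrier, had been paid. What remained, the forecaster judged, was stretching C6-H6 while Ni5-H6 tightened and C3-C6 gained a double bond. The big groups on the phosphine were thought to keep the complex low-coordinate, though they also crowded the place where the aryl-bearing C6 had to sit, and a weakened Ni5-C3 bond was counted as a small help. The new hydride was pictured near the bromide and the phosphine, in a roughly square arrangement. The very electron-poor ring on C6 was taken to make the hydrogen a little less hydridic but to give an alkene that accepted back-donation well, and its styrene-like conjugation was seen as a further help to the end. The forecaster reasoned that trading nickel-carbon and carbon-hydrogen bonds for a weaker nickel-hydrogen bond and an alkene pi bond pointed to a slightly uphill step and a small barrier. The saddle was pictured with Ni5-H6 almost formed, still a little longer than a finished hydride bond.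

I check the calculation length by length, and I start with the contact. In the reactant form C6-H6 is 1.19 Å. In the reactant form Ni5-C6 measures 2.15 Å, and the angle C6-H6-Ni5 is 96° in the reactant form. I follow the hydrogen next. Ni5-H6 goes from 1.66 Å in the reactant form to 1.42 Å at the transition state and to 1.41 Å in the product form. On Ni5-H6 in the transition state the forecaster gave 1.50 Å, which is 0.08 Å too long. The saddle-point length of C6-H6 is left out, as the method fixes it less well. Now I watch the carbon frame. In the reactant form Ni5-C3 is 1.88 Å, at the saddle point 2.05 Å. C3-C6 goes from 1.48 Å through 1.39 Å in the transition structure to 1.36 Å. Then I watch the other ligands. At the transition state Ni5-P4 stands at 2.24 Å; it is 2.35 Å in the reactant form and 2.21 Å in the product form. Ni5-Br1 goes from 2.33 Å in the reactant form to 2.40 Å at the transition state and to 2.42 Å in the product form.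

I look at the energies last. OrbMol v2 aims to copy ωB97M-V/def2-TZVPD, and a small network trained at that level on like steps corrected the electronic energies. I take them in order. Barriers count from the starting minimum, in gas-phase electronic energy. The calculation shows a 5.6 kcal/mol barrier. A single initial conformer lies behind the barrier. The guess of 6.0 kcal/mol for the barrier came out 0.4 kcal/mol too high. The end lies 1.3 kcal/mol above the start. For the end minus the start the guess came to 3.0 kcal/mol, 1.7 kcal/mol too high. Zero-point energy is not part of the electronic energies, while a hydrogen moves in this step.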